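Take `C=[N:4][CH2:2][O:9][C:1](=C)NC>>[O:9]=[CH2:2].C=[N:4][C:1](=C)NC`: you have to make C1-N4, you have to break C1-O9 and C2-N4, and C2-O9 rises to a double bond. In this step, as in every member of its class, a carbon-nitrogen bond forms, a carbon-nitrogen bond breaks, a carbon-oxygen bond breaks and a carbon-oxygen single bond becomes a double bond; the members are steps that start from one molecule, all from two public data sets and recomputed here. The sorting looks at the changing bonds and at which of them share an atom, at nothing beyond in the molecule; the members hold up to 10 non-hydrogen atoms.

What are you looking at on the left? One open chain, and you can read it from end to end. A terminal methylene is joined by a double bond to N4. N4 carries C2, a methylene carbon with two hydrogens, and C2 carries O9. O9 is an ether oxygen, and its other neighbour is C1. What else sits on C1? Two groups: a terminal methylene, held by a double bond, and a methylamino group, whose nitrogen bears one hydrogen and one methyl. N4 bears no hydrogen. Where do the reacting atoms stand at the saddle point? C1, O9, C2 and N4 form a ring of four atoms there. And what do you get on the right? Two molecules. One is formaldehyde, made up of C2 and O9. In the other, N4 stands directly on C1, where O9 stood in the reactant.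

Barriers from the minimum at the reactant end of the path, in electronic energy, in the gas phase, on geometries optimised at B3LYP-D3(BJ)/def2-SVP. +0.6 kcal/mol: by so much this step's barrier moves from B3LYP-D3(BJ)/def2-SVP, 58.1 kcal/mol, to ωB97M-V/def2-TZVP, 58.7 kcal/mol. Its class, 128 steps computed alike, has a median of +1.0 kcal/mol for that change, with eight of ten from -1.4 kcal/mol to +4.9 kcal/mol: this step lies inside that span. The class moves by +1.0 kcal/mol in the median, by less than its allowance; on a single step the median may help or not; the barrier at ωB97M-V/def2-TZVP of a next step computed alike is estimated by its barrier at B3LYP-D3(BJ)/def2-SVP with the class's median added, give or take 3.9 kcal/mol: it held in eight of ten or more of these steps. This step's own barriers, 58.1 kcal/mol at B3LYP-D3(BJ)/def2-SVP and 58.7 kcal/mol at ωB97M-V/def2-TZVP, differ by 0.6 kcal/mol; adding the median gives 59.1 kcal/mol and leaves 0.4 kcal/mol: within the allowance. This step is one of the 128 steps counted.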